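`C[C:8](=O)[N:5]1C[CH2:9]1`

The ring of atoms in which the bonds change has four members at the saddle point of this step, C8, H9, C9 and N5: `C[C:8](=O)[N:5]1C[CH2:9]1>>C[CH:8]=O.C1[N:5]=[CH:9]1`. The bonds that change in this step: a carbon-hydrogen bond forms, a carbon-hydrogen bond breaks, a carbon-nitrogen bond breaks and a carbon-nitrogen single bond becomes a double bond; the members of its class, steps that start from one molecule, drawn from two public data sets and recomputed here, share this pattern. The sorting looks at the changing bonds and at which of them share an atom, at nothing beyond in the molecule; the members hold up to 10 non-hydrogen atoms.

What is the reactant? It is one neutral molecule, an aziridine that carries an acetyl group on nitrogen. Its ring holds three atoms: the nitrogen N5, the methylene carbon C9 and a second methylene carbon that bears no label.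

What sits at the reacting atoms? C8 is the carbonyl carbon of the acetyl group; it bears a methyl group and a doubly bonded oxygen, and its remaining bond runs to N5. N5 has three single bonds, one to C8 and one to each ring carbon. C9 bears two hydrogens, and H9 is one of them. Neither ring carbon has a substituent.

Which bonds are lost? C9-H9 breaks, and C8-N5 breaks, which parts the acetyl group from the ring.

What is new in the products? There are two molecules. C8-H9 forms, and C8 now bears hydrogen, methyl and oxygen: this is acetaldehyde. N5-C9 rises to a double bond: the other product is an azirine, a ring of three atoms in which N5 bears no group and C9 bears one hydrogen.

B3LYP-D3(BJ)/def2-SVP for energies, geometries and harmonic frequencies alike, an ideal gas at 298.15 K and 1 atm; in this class one molecule passes through the saddle point, and barriers count from the minimum at the reactant end of the path. Zero-point energy, thermal enthalpy and entropy all change on the way up; the first two changes, and minus the temperature times the third, make the electronic barrier a free energy of activation. -3.3 kcal/mol: that is the correction of this step, whose barrier is 88.6 kcal/mol in electronic energy and 85.3 kcal/mol in free energy. Four in five of 83 counted steps of the class show a correction from -5.1 kcal/mol to -2.4 kcal/mol, median -3.5 kcal/mol; this step's correction lies inside that range. The rule to carry over: electronic barrier less 3.5 kcal/mol gives the barrier in free energy, within 1.6 kcal/mol for at least four in five counted steps. For this step the median correction gives 85.1 kcal/mol, the computed barrier 85.3 kcal/mol: a gap of 0.2 kcal/mol, inside the margin.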